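What does each molecule of this step look like, and which bonds between the labelled atoms are gone or new on the product side?

In `C[C:5]1=[C:4](c2cccc(C#N)c2)[O:7][C:6](=[O:2])[C:3]1=[O:9]>>C[C:5]([C:4](c1cccc(C#N)c1)=[O:7])=[C:3]=[O:9].[C-:6]#[O+:2]`, C4 carries an aryl ring with a cyano group meta to the point of attachment, and its neighbour C5 carries a methyl group. The step drawn here, read from left to right, is a loss of carbon monoxide from a furan-2,3-dione to an alpha-oxoketene.

The reactant `C[C:5]1=[C:4](c2cccc(C#N)c2)[O:7][C:6](=[O:2])[C:3]1=[O:9]` holds a five-membered ring, made up of C3, C5, C4, O7 and C6 in that sequence. C5 and C4 share the carbon-carbon double bond of this ring. O7 is the ring oxygen, bonded to C4 and to C6. C6 and C3 are neighbouring carbonyl carbons: C6 bears O2 and C3 bears O9, each oxygen outside the ring.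

Two ring bonds are lost: O7-C6 breaks and C6-C3 breaks. These two cuts take C6 and O2 out of the ring as one unit, and what remains of the ring is an open chain. Every bond on the product side joins atoms that are already bonded in the reactant.

One product is carbon monoxide `[C-:6]#[O+:2]`, made of C6 and O2, and its C6-O2 bond rises to a triple bond. The other product is the chain `C[C:5](=[C:3]=[O:9])[C:4](=[O:7])c1cccc(C#N)c1`. Here O7 is bonded to C4 alone, and O7-C4 rises to a double bond, so C4 is a ketone carbon between the aryl ring and C5. The C5-C4 bond drops to a single bond. The C3-C5 bond rises to a double bond. C3 then bears two double bonds, one to C5 and one to O9, and forms the ketene end of the chain.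

Reaction energies are differences between the separate, relaxed molecules of the two sides; one set of geometries, optimised at B3LYP-D3(BJ)/def2-SVP, serves both levels; all energies are electronic energies in the gas phase. From B3LYP-D3(BJ)/def2-SVP to B3LYP-D3(BJ)/def2-TZVP this step's reaction energy goes from 24.3 kcal/mol to 16.6 kcal/mol; the shift is -7.7 kcal/mol. In this class, with 350 steps counted, the same change of level shifts the reaction energy by -6.6 kcal/mol in the median, by -7.7 kcal/mol to -6.1 kcal/mol in eight of ten; this step, one of those counted, lies at the lower end of that span. For a further step of this class, the class's rule gives its reaction energy at B3LYP-D3(BJ)/def2-TZVP as the one at B3LYP-D3(BJ)/def2-SVP less 6.6 kcal/mol; the margin is 1.1 kcal/mol (how far the span above reaches from its median); the margin is on the shift between the two levels alone, not on how accurate either level is. This step by the rule: 24.3 kcal/mol less 6.6 kcal/mol comes to 17.7 kcal/mol, where B3LYP-D3(BJ)/def2-TZVP gives 16.6 kcal/mol; 1.1 kcal/mol apart, inside the margin.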